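`C/[CH:6]=[N+:5](/C)[O-:2].CC[N:8]=[C:9]=[S:3]`

The question is how high the barrier of the step below comes out, and how far that number differs from one level of theory to the next.

As drawn, C6 carries a methyl group and one hydrogen and is doubly bonded to N5. N5 carries a second methyl group and also O2; N5 bears the positive formal charge and O2 the negative one. In the other partner an ethyl group sits on N8, and C9 stands between N8 and S3, with a double bond to each. The step as drawn is `C/[CH:6]=[N+:5](/C)[O-:2].CC[N:8]=[C:9]=[S:3]>>CC/[N:8]=[C:9]1/[O:2][N:5](C)[C@H:6](C)[S:3]1`. Two bonds form, C6-S3 and O2-C9. C6-N5 drops to a single bond. S3-C9 drops to a single bond as well. The product has a five-membered ring of C9, O2, N5, C6 and S3, and the ethyl group on N8 stays outside that ring. The step drawn here, read from left to right, is a 1,3-dipolar cycloaddition of a nitrone to an isothiocyanate. This way round at the carbon-sulfur double bond is one of several ways in which these two partners could add: at either double bond of the isothiocyanate group, and either way round at each; calculation alone does not settle which way such partners take in an experiment.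

The saddle point and the minima on both sides were optimised at B3LYP-D3(BJ)/def2-SVP, and every other level in this answer is a single point on those geometries. Two questions are open. How high is the barrier at each level, and what reaction energy does each level give?

The setting, unless another is named: electronic energy, B3LYP-D3(BJ)/def2-SVP, the gas phase, with a barrier measured from the separated molecules. The geometry's own level yields a barrier that comes to 8.5 kcal/mol in electronic energy above the separated molecules at B3LYP-D3(BJ)/def2-SVP in the gas phase. For the two sides of the step it yields a reaction energy of -14.1 kcal/mol in electronic energy between the separate, relaxed molecules of the two sides at B3LYP-D3(BJ)/def2-SVP in the gas phase.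

The single points begin with a pair of levels that share one basis set. The first of the pair brings a barrier that comes to 15.0 kcal/mol in electronic energy above the separated molecules at B3LYP/6-31G(d)//B3LYP-D3(BJ)/def2-SVP in the gas phase. The same single point has a reaction energy of -8.0 kcal/mol in electronic energy between the separate, relaxed molecules of the two sides at B3LYP/6-31G(d)//B3LYP-D3(BJ)/def2-SVP in the gas phase. Measured from the starting level, from B3LYP-D3(BJ)/def2-SVP to B3LYP/6-31G(d)//B3LYP-D3(BJ)/def2-SVP the barrier, counted from the separated molecules, rises by 6.5 kcal/mol; both barriers are in electronic energy in the gas phase.

The second of the pair brings a barrier that comes to 7.3 kcal/mol in electronic energy above the separated molecules at B3LYP-D3(BJ)/6-31G(d)//B3LYP-D3(BJ)/def2-SVP in the gas phase. Its companion figure is a reaction energy of -15.9 kcal/mol in electronic energy between the separate, relaxed molecules of the two sides at B3LYP-D3(BJ)/6-31G(d)//B3LYP-D3(BJ)/def2-SVP in the gas phase. For this pair's second member, from B3LYP-D3(BJ)/def2-SVP to B3LYP-D3(BJ)/6-31G(d)//B3LYP-D3(BJ)/def2-SVP the barrier, counted from the separated molecules, falls by 1.2 kcal/mol; both barriers are in electronic energy in the gas phase.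

The last two single points share another basis set, each with its own functional. The first of these brings a barrier that comes to 10.6 kcal/mol in electronic energy above the separated molecules at M06-2X/def2-TZVP//B3LYP-D3(BJ)/def2-SVP in the gas phase. Beside it stands a reaction energy of -16.4 kcal/mol in electronic energy between the separate, relaxed molecules of the two sides at M06-2X/def2-TZVP//B3LYP-D3(BJ)/def2-SVP in the gas phase. The shift is plain: from B3LYP-D3(BJ)/def2-SVP to M06-2X/def2-TZVP//B3LYP-D3(BJ)/def2-SVP the barrier, counted from the separated molecules, rises by 2.1 kcal/mol; both barriers are in electronic energy in the gas phase.

The final level brings a barrier that comes to 10.4 kcal/mol in electronic energy above the separated molecules at PBE0-D3(BJ)/def2-TZVP//B3LYP-D3(BJ)/def2-SVP in the gas phase. For the two sides of the step it has a reaction energy of -17.7 kcal/mol in electronic energy between the separate, relaxed molecules of the two sides at PBE0-D3(BJ)/def2-TZVP//B3LYP-D3(BJ)/def2-SVP in the gas phase. Its shift completes the answer: from B3LYP-D3(BJ)/def2-SVP to PBE0-D3(BJ)/def2-TZVP//B3LYP-D3(BJ)/def2-SVP the barrier, counted from the separated molecules, rises by 1.9 kcal/mol; both barriers are in electronic energy in the gas phase.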